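The step as drawn: `c1cc(-c2[nH]c(nc2-c2ccn[n:3]c2)-c2ccccc2)cc(O)c1Cl.[CH3:9][Cl:1]>>c1(-c2ccccc2)[nH]c(-c2cc(O)c(cc2)Cl)c(n1)-c1ccn[n+:3]([CH3:9])c1.[Cl-:1]`. The substrate carries a six-membered ring with two adjacent nitrogens. N3 is one of these nitrogens, and its ring neighbours are the other nitrogen and a carbon bearing only hydrogen. The next carbon along carries the imidazole, which in turn bears a phenyl ring and a ring with chlorine and hydroxyl groups. C9 is a methyl carbon, with Cl1 as its one substituent besides three hydrogens.

As drawn, the step is an SN2 attack on an alkyl halide by a pyridine-type ring nitrogen.

Which bonds change? N3-C9 forms and C9-Cl1 breaks. The product side has a formal positive charge on N3, beside a chloride ion.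

What should the structures lead one to expect? The forecaster reasoned that two neutral partners giving a separated pair of charges should pay for that separation in the barrier. It judged N3 a somewhat poorer nucleophile than a pyridine nitrogen, because the adjacent nitrogen should weaken the ring as a base. It expected the large conjugated framework to spread the positive charge and ease the barrier. The forecaster pictured a transition state close to the ion pair, with C9-Cl1 stretched beyond its normal length and N3-C9 fairly short.

What does the saddle point look like? The optimised structure has 1.85 Å for N3-C9 and 2.39 Å for C9-Cl1 in the transition state, along with an angle N3-C9-Cl1 of 176° in the transition state. For scale, the calculation gives C9-Cl1 at 1.79 Å at the reactant end and N3-C9 measuring 1.47 Å at the path's end. For the forming bond, the blind forecast of 1.95 Å for N3-C9 in the transition structure is 0.10 Å longer than the calculated value. The forecast of 2.35 Å for C9-Cl1 is 0.04 Å shorter than the calculated value.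

GFN2-xTB gave charges and Wiberg bond orders. The two changing bonds appear as N3-C9 with a bond order of 0.49 at the saddle point and C9-Cl1 with a bond order of 0.41.

Which partner gives up electrons? The substrate has given up charge at the transition state, and the chloromethane has taken up charge at the saddle point.

How high is the climb? Counting starts at the two partners' complex, with gas-phase electronic energy, unless said otherwise. The source of the geometries and energies is OrbMol v2 (a neural network potential). The calculation arrives at a 33.3 kcal/mol barrier for this displacement. The blind guess of 29.0 kcal/mol for the barrier lies 4.3 kcal/mol under the calculated value. The barrier is that of one initial conformer. The potential was fitted to ωB97M-V/def2-TZVPD.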